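Which bonds have to be made and broken in `C[CH:1]=[C:3]=O.CC(C)(C)[CH:4]=[C:9]=O>>CC(C)(C)[C@H:4]1[C:3](=O)[C@H:1](C)[C:9]1=O`, and what barrier does this step have?

The step drawn here, read from left to right, is a [2+2] cycloaddition of two ketenes to a cyclobutane-1,3-dione.

Two bonds have to be made, C1-C9 and C3-C4. None of the drawn bonds breaks: C1-C3 drops to a single bond, and C4-C9 drops to a single bond. Now look at each partner. In methylketene, `C[CH:1]=[C:3]=O`, C1 bears a methyl group and a hydrogen, and C3 is the carbonyl carbon, double-bonded to C1 and to an oxygen. In tert-butylketene, `CC(C)(C)[CH:4]=[C:9]=O`, C4 bears a tert-butyl group and a hydrogen, and C9 is the carbonyl carbon, double-bonded to C4 and to an oxygen. Each new bond joins the substituted end of one ketene to the carbonyl carbon of the other. In the product, `CC(C)(C)[C@H:4]1[C:3](=O)[C@H:1](C)[C:9]1=O`, C1, C3, C4 and C9 make up a four-membered ring in which the carbonyl carbons C3 and C9 alternate with C1 and C4. C1 and C4 are each drawn with a defined configuration.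

All barriers rest on electronic energies from B3LYP-D3(BJ)/def2-SVP; as its zero a barrier has the separated molecules; a solvent model enters by single points alone, on the geometries optimised in the gas phase. For this step the calculation gives a barrier of 14.6 kcal/mol in the gas phase and of 9.2 kcal/mol in a conductor-like polarizable continuum model of acetonitrile: a change of -5.4 kcal/mol. Across the 45 steps counted in this class, the median of the shifts is -4.7 kcal/mol, and -6.5 kcal/mol to -3.3 kcal/mol is the span of eight in ten; this step does not belong to those counted and lies within that span. With a further step of the class in view, its barrier in the gas phase less 4.7 kcal/mol stands for the one in the conductor-like model of acetonitrile; the margin on that is 1.8 kcal/mol, the farthest that the span runs from its median; what the margin covers is the shift's spread among the counted steps, not a model's error. Carried out on this step, the rule gives 14.6 kcal/mol less 4.7 kcal/mol, that is 9.9 kcal/mol, and the calculation in the conductor-like model of acetonitrile has 9.2 kcal/mol; the two lie 0.7 kcal/mol apart, inside the margin; had nothing been taken off, 5.4 kcal/mol would lie between the two.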